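What could the forecaster see? It saw the structures, the bonds that change, the level and the medium. It saw no number of the calculation. The step on its page was this: `Cl/[CH:5]=[CH:2]/[CH:4]=[CH:7]/COC/[CH:9]=[CH:6]/Cl>>Cl[C@H:5]1[CH:2]=[CH:4][C@H:7]2COC[C@H:9]2[C@@H:6]1Cl`. The step drawn here, read from left to right, is an intramolecular Diels-Alder reaction.

What can be read off the drawing without any calculation? The open chain holds three double bonds: C5-C2, C4-C7 and C6-C9. Chlorine sits on C5 and on C6. C7 and C9 are linked through a methylene group, an oxygen and a second methylene group. Two bonds form, C5-C6 and C7-C9. The first of these closes a six-membered ring through C5, C2, C4, C7, C9 and C6, and the second closes a five-membered ring that contains the oxygen. In the product, C2-C4 has risen to a double bond, while C5-C2, C4-C7 and C6-C9 have each dropped to a single bond.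

All of that is bookkeeping. The drawing leaves three things open: how high the climb is, how long the forming bonds are at the saddle point, and how far the whole system has travelled when it gets there.

What would one need to know to name a height? The forecaster reasoned that the dienophile would carry only a chlorine and nothing that lowers its empty orbital. It judged that the diene would be only mildly perturbed, and it concluded that the orbital match would be poor. It expected a barrier distinctly above that of an activated case. It also expected part of the climb to be paid in twisting the extended diene into its bent form and in folding the tether.

What about the two distances? The forecaster thought the short three-atom link would pull C7-C9 together, and it expected this to be the shorter forming bond. It argued that the chlorines on C5 and C6 would repel each other and that the orbital coefficients there would be diminished. It therefore expected C5-C6 to be clearly the longer one. The forecaster pictured one forming bond advanced and the other hanging back, with the diene only partly flattened. It concluded that the transition state would be central.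

Each of these claims can now be tested, and the energies need a stated footing. The setting, unless another is named: electronic energy, ωB97M-V/def2-TZVP//B3LYP-D3(BJ)/def2-SVP, the gas phase, with a barrier measured from the reactant at its lowest located minimum.

How high is the climb from the open chain? The calculation gives a 28.4 kcal/mol barrier above the reactant at its lowest located minimum, in electronic energy at ωB97M-V/def2-TZVP//B3LYP-D3(BJ)/def2-SVP in the gas phase. The blind forecast of 28.0 kcal/mol for the barrier in electronic energy above the reactant at its lowest located minimum at ωB97M-V/def2-TZVP//B3LYP-D3(BJ)/def2-SVP in the gas phase turned out 0.4 kcal/mol too low, which counts as a hit.

And the step from end to end? In the computed profile there stands a -40.4 kcal/mol reaction energy between the reactant and the product, each at its lowest located minimum, in electronic energy at ωB97M-V/def2-TZVP//B3LYP-D3(BJ)/def2-SVP in the gas phase.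

Is there any stopping place along the way? The path runs in one stage. The ring fusion at the saddle point is cis.

Next, the distances. A distance needs a yardstick. The two yardsticks are C5-C6 measuring 1.52 Å at the product end of the path and C7-C9 measuring 1.55 Å. The optimised saddle point has C5-C6 measuring 2.30 Å at the transition state. The forecast of 2.45 Å for C5-C6 turned out 0.15 Å too long, which counts as a hit. The other forming bond comes out as C7-C9 measuring 2.19 Å. The forecast of 2.15 Å for C7-C9 turned out 0.04 Å too short, which counts as a hit.

How far have the bonds come, then? A length is one measure of that, and a bond order is another. The charges are IAO charges and the bond orders are of Wiberg's kind, in the IAO basis, at B3LYP-D3(BJ)/def2-SVP. For the forming pair, the bond order of C5-C6 at the transition state, 0.33, and that of C7-C9, 0.37, are about the same. C5-C6 has covered 33% of the way to its product bond order at the transition state, and C7-C9 has covered 38% of the way to its product bond order.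

What of the bonds that were drawn double in the chain? The saddle point shows C5-C2 with a bond order of 1.47, C4-C7 with a bond order of 1.44 and C6-C9 with a bond order of 1.48. Between them, the central bond of the diene stands as C2-C4 with a bond order of 1.40.

One last question concerns the system as a whole. The forming pair has a synchronicity of 0.94 at the transition state, and the two forming bonds have made 35% of their change in bond order on average at the transition state. The blind forecast that the transition state would be central does not hold: the transition state is early.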